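In `CO/[C:8](=[N:7]\C)[N-:4][N+:5]#[C:9]c1cc(F)cc(F)c1>>CO[c:8]1[n:7](C)[c:9](-c2cc(F)cc(F)c2)[n:5][n:4]1`, a methyl group sits on N7 and a difluorophenyl group on C9, and these are the two atoms that the new bond joins. The step drawn here, read from left to right, is a ring closure of an N-imidoyl nitrile imine to a 4H-1,2,4-triazole. The two fluorine atoms of the difluorophenyl group stand meta to the ring carbon bound to C9. The reactant is an open chain that runs N7, C8, N4, N5, C9. C8, the neighbour of N7 in that chain, carries a methoxy group through its oxygen, is double-bonded to N7 and is single-bonded to N4. N4 bears a formal negative charge and N5 a formal positive charge, and N5 is triply bonded to C9; these three atoms make up the nitrile imine unit, and the imidoyl carbon C8 is attached to it at N4. As drawn in the reactant, N7 has two neighbours, C8 and its methyl carbon, and C9 has two, N5 and the ring carbon of the difluorophenyl group. Each gains the other as a third neighbour in the product. The product is a neutral triazole, a five-membered ring of C8, N7, C9, N5 and N4, in which N4 and N5 are adjacent and carry no substituent. The one new bond is C9-N7, which closes the ring, and no bond is gone from the drawing. With the ring written in localised bonds, C8-N7 drops to a single bond, N4-C8 rises to a double bond, and C9-N5 drops from a triple to a double bond. By reaction energy is meant the difference between the reactant and the product, each at its lowest located minimum; the comparison is of electronic energies in the gas phase; the two levels differ in how the energy is computed, not in the structures: the geometries are those of B3LYP-D3(BJ)/def2-SVP. From M06-2X/def2-TZVP to ωB97M-V/def2-TZVP this step's reaction energy goes from -56.1 kcal/mol to -59.8 kcal/mol: a shift of -3.7 kcal/mol. Over 65 counted steps of this class, the shift has its median at -3.8 kcal/mol; -4.2 kcal/mol to -3.1 kcal/mol holds eight of ten; among those counted, this step lies inside that span. For a further step of this class, the estimate of the reaction energy at ωB97M-V/def2-TZVP is the value at M06-2X/def2-TZVP less 3.8 kcal/mol, usually to within 0.7 kcal/mol (how far that span reaches from its median); such a margin covers the move from one level to the other and says nothing of the error left at the second. This step by the rule: -56.1 kcal/mol less 3.8 kcal/mol comes to -59.9 kcal/mol, where ωB97M-V/def2-TZVP gives -59.8 kcal/mol; the two values lie 0.1 kcal/mol apart, inside the margin; without the median shift the two values lie 3.7 kcal/mol apart.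

How often such an estimate holds was counted on some computed cases of the class; for further cases it may hold less often.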